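Two reactions are compared here, the isopropyl member `CC(C)[N+:6](=[CH2:7])[B-:9](F)(F)[CH2:2]/[CH:4]=[CH:5]/C>>CC(C)[N:6]([CH2:7][C@H:5](C)[CH:4]=[CH2:2])[B:9](F)F` and the (methoxycarbonyl)methyl member `COC(=O)C[N+:6](=[CH2:7])[B-:9](F)(F)[CH2:2]/[CH:4]=[CH:5]/C>>COC(=O)C[N:6]([CH2:7][C@H:5](C)[CH:4]=[CH2:2])[B:9](F)F`.

One class holds both reactions shown: taken from left to right as drawn, either one is a transfer of the allyl group from boron to the imine carbon within the adduct of an allylborane with an imine, over a ring of six, giving an aminoborane.

The reacting atoms and their labels are the same in the isopropyl member and the (methoxycarbonyl)methyl member. On the left-hand side of each, N6 carries a formal positive charge and a double bond to the methylene carbon C7. It is also bonded to B9, which carries a formal negative charge, two fluorine atoms and a butenyl chain. That chain runs from C2 on boron to C4, which is double-bonded to C5, and C5 bears a methyl group. On the right-hand side of each stands a neutral aminoborane. The new bond C5-C7 forms, and C2-B9 breaks. C4-C2 rises to a double bond, which makes C2 a methylene end. C5-C4 drops to a single bond, as does N6-C7. Both formal charges are gone. The one changed group is the substituent on N6: isopropyl in one member, (methoxycarbonyl)methyl in the other. On both sides of each reaction it sits directly on N6, an atom whose bonds change. In the (methoxycarbonyl)methyl member, a methylene carbon is the point of attachment, and the ester group lies further off.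

Reactants and products keep the structures optimised at B3LYP-D3(BJ)/def2-SVP, where their harmonic frequencies are computed as well; lower means more negative or less positive, and a lower member is named only where the two differ by more than 1.0 kcal/mol; one definition serves both members: right-hand side less left-hand side, taken between the reactant and the product, each at its lowest located minimum; only the kind of energy changes; level and medium stay B3LYP-D3(BJ)/def2-SVP and the gas phase; free energy is meant at 298.15 K, with each molecule as an ideal gas at 1 atm.

In electronic energy the isopropyl member shows a reaction energy of -22.3 kcal/mol, the (methoxycarbonyl)methyl member one of -23.8 kcal/mol: a difference of 1.5 kcal/mol, and the (methoxycarbonyl)methyl member lies lower.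

In free energy, -20.4 kcal/mol is computed as the reaction energy of the isopropyl member, -21.9 kcal/mol as that of the (methoxycarbonyl)methyl member; the two differ by 1.5 kcal/mol, with the (methoxycarbonyl)methyl member the lower.

On paper, the (methoxycarbonyl)methyl member's reaction forwards and the isopropyl member's backwards add up to an exchange, whose energy is the (methoxycarbonyl)methyl member's reaction energy less the isopropyl member's.

The isopropyl member's reaction energy shifts by +1.9 kcal/mol between electronic energy and free energy; the (methoxycarbonyl)methyl member's shifts by +1.9 kcal/mol; the difference is -1.5 kcal/mol both times: unchanged to the tenth.

For this class the count runs over 182 pairs, which draw on 134 reactions: signs aside, the median is 1.7 kcal/mol for a reaction energy's shift and 0.5 kcal/mol for a difference's change, and 0.9 kcal/mol bounds the change in eight pairs out of ten; a lower member is named in electronic energy in 102 pairs; in free energy that member stays lower in 87, gives way in none, and the call is too close in 15; this pair is one of the pairs counted for the class.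

Looking ahead to the next pair of this class, carry the difference in electronic energy over unchanged; eight times out of ten the difference in free energy lies within 0.9 kcal/mol of that; the lower member stays the lower in 87 of 102 pairs that can be ranked; a difference changes by 0.5 kcal/mol in the median, a reaction energy on its own shifts by 1.7 kcal/mol: at least twice as much; whether the harmonic treatment is right in itself, these counts do not say.

The rule holds exactly here: the difference is the same to the tenth at both settings; the (methoxycarbonyl)methyl member stays the lower member, in electronic energy and in free energy.

How often such an estimate holds was counted on some computed cases of the class; for further cases it may hold less often.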